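Take the labels in `C[N+:1](=[CH2:4])[C-:9](C(=O)C(F)(F)F)[C:5](C(F)(F)F)=[O:3]>>C[N:1]1[CH2:4][O:3][C:5](C(F)(F)F)=[C:9]1C(=O)C(F)(F)F`: the one new bond to make is C4-O3, joining the methylene end C4 to the oxygen O3, and nothing has to break outright. The rest is bookkeeping among atoms that stay bonded. N1-C4 drops to a single bond, C5-O3 drops to a single bond, and C9-C5 rises to a double bond.

On the left, N1 carries the plus charge and a methyl group, while C9 carries the minus charge and a trifluoroacetyl group. C5 bears a trifluoromethyl group. On the right, N1, C4, O3, C5 and C9 make a five-membered ring. As drawn, from left to right, this step is a ring closure of an acyl azomethine ylide to a 4-oxazoline.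

For someone planning this closure, three questions are open. How high is the barrier to closing C4-O3? How far does that figure differ from one level of theory to another? What reaction energy comes with the step?

The saddle point and the minima on both sides were optimised at B3LYP-D3(BJ)/def2-SVP in the gas phase, and the other levels are single points on those structures. The optimised saddle point is s-cis: the non-reacting carbonyl group on C9 has its oxygen on the same side of its bond to C9 as the forming double bond C9-C5.

What follows is electronic energy at B3LYP-D3(BJ)/def2-SVP in the gas phase wherever nothing else is named, with each barrier counted from the reactant at its lowest located minimum. The calculation gives a barrier in electronic energy above the reactant at its lowest located minimum at B3LYP-D3(BJ)/def2-SVP in the gas phase that comes to 2.9 kcal/mol. A single point on those structures yields a barrier in electronic energy above the reactant at its lowest located minimum at B3LYP/6-31G(d)//B3LYP-D3(BJ)/def2-SVP in the gas phase that comes to 1.9 kcal/mol. The next single point brings a barrier in electronic energy above the reactant at its lowest located minimum at ωB97M-V/def2-TZVP//B3LYP-D3(BJ)/def2-SVP in the gas phase that comes to 2.0 kcal/mol.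

Now the closed ring against the open ylide. The ring closure carries a -6.0 kcal/mol reaction energy in electronic energy between the separate, relaxed molecules of the two sides at B3LYP-D3(BJ)/def2-SVP in the gas phase. The first single point supplies a -8.1 kcal/mol reaction energy in electronic energy between the separate, relaxed molecules of the two sides at B3LYP/6-31G(d)//B3LYP-D3(BJ)/def2-SVP in the gas phase. The second single point supplies a -10.8 kcal/mol reaction energy in electronic energy between the separate, relaxed molecules of the two sides at ωB97M-V/def2-TZVP//B3LYP-D3(BJ)/def2-SVP in the gas phase.

Last comes the shift against the level of the geometries. Going from B3LYP-D3(BJ)/def2-SVP to ωB97M-V/def2-TZVP//B3LYP-D3(BJ)/def2-SVP, in electronic energy in the gas phase, moves the barrier, counted from the reactant at its lowest located minimum, by 1.0 kcal/mol, which counts as about the same.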